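Start with what is drawn. The first partner is `CC1(C=C=N)CN1`, with labels `CC1([CH:2]=[C:5]=N)CN1`. C2 carries one hydrogen and is joined to a ring carbon that also bears a methyl group; that ring has three atoms, two carbons and a nitrogen. On its other side C2 is double-bonded to C5, and C5 is double-bonded again to a terminal nitrogen. The second partner is dihydrogen, `[H][H]`. The product is the imine `[H]/N=[CH:5]/[CH2:2]C1(C)CN1`. Two bonds form, C2-Ha and C5-Hb, and one bond breaks, Ha-Hb. C2-C5 drops to a single bond. Nothing else in the molecule is touched as drawn, and the reacting atoms form a ring of four atoms at the transition state.

What would one expect from these structures alone? The forecaster saw no catalyst and no neighbouring group that could pass a hydrogen along, and it reasoned that the four-centre arrangement should be costly. The forecaster thought that the cumulated system would be polarised, with C5 taking a hydride-like hydrogen and C2 a proton-like one, and that this should ease the cost somewhat. From the same polarisation the forecaster reasoned that Hb would settle on C5 before Ha closes onto C2. The forecaster pictured dihydrogen largely broken at the saddle point, so it expected a late transition state. The forecaster concluded that such a sequence of the two hydrogens would make the path run in two stages.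

Now to the path itself, from the reactant end. Two conventions belong up front: barriers are counted from the complex of the two partners; unless something else is named they are given in electronic energy, in the gas phase, at B3LYP-D3(BJ)/def2-SVP, and charges are IAO charges and bond orders are Wiberg bond orders in the IAO basis.

The thing to look at on the way up is how close each hydrogen stands to its carbon while Ha-Hb is still there. 24% into the stretch of the path in which the bonds change, the electronic energy at B3LYP-D3(BJ)/def2-SVP in the gas phase stands at 45.7 kcal/mol above the complex of the two partners; C2-Ha is 1.98 Å long (bond order 0.05), C5-Hb is 1.73 Å long (0.13), Ha-Hb is 0.79 Å long (0.79).

Next, where is the top? In the calculation, the transition state lies at 53% of the stretch of the path in which the bonds change. On the position of the saddle point, the blind forecast that the transition state would be late does not hold: judged by how far the bond changes have come, the transition state is central. One comparison among the bonds is settled there: Ha-Hb is further along than C2-Ha at the transition state.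

How high is the top? The climb comes out as a 60.9 kcal/mol barrier in electronic energy above the complex of the two partners at B3LYP-D3(BJ)/def2-SVP in the gas phase. A single-point energy on the same geometry yields a 64.4 kcal/mol barrier in electronic energy above the complex of the two partners at ωB97M-V/def2-TZVP//B3LYP-D3(BJ)/def2-SVP in the gas phase. Regarding the height, the blind forecast of 52.0 kcal/mol for the barrier in electronic energy above the complex of the two partners at B3LYP-D3(BJ)/def2-SVP in the gas phase came out 8.9 kcal/mol too low.

Then the question of how the bonds change along the way. For the dihydrogen bond, Ha-Hb reaches half of its change at 47% of the stretch of the path in which the bonds change. For the two new bonds, C5-Hb reaches half of its change at 53% of that stretch, and C2-Ha reaches half of its change at 65% of that stretch. As to the sequence, the blind forecast that C5-Hb would change before C2-Ha along the path has the numbers leaning in its favour: they put C5-Hb ahead, though not by enough on every measure for a firm call. The forecast that the path would run in two stages does not hold: the path has a single stage.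

What remains is the product end, where the thing to check is the distance between the two hydrogens and how each one sits on its carbon. 94% into the stretch of the path in which the bonds change, the electronic energy at B3LYP-D3(BJ)/def2-SVP in the gas phase stands at 7.6 kcal/mol above the complex of the two partners; C2-Ha is 1.26 Å long (bond order 0.79), C5-Hb is 1.14 Å long (0.90), Ha-Hb is 1.65 Å long (0.00).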